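`c1cccc(c1)NC(=O)c1c[n:8][n:7]([c:1]1[CH3:5])-[c:4]1[cH:6]c(F)cc[c:3]1[F:9]`

Start with the rings: a pyrazole ring and a benzene ring carrying fluorines, joined by a single bond from the pyrazole nitrogen N7 to the benzene carbon C4. Here is the whole molecule: `c1cccc(c1)NC(=O)c1c[n:8][n:7]([c:1]1[CH3:5])-[c:4]1[cH:6]c(F)cc[c:3]1[F:9]`. The pyrazole also holds an amide, attached at the ring carbon beside C1, and the amide nitrogen carries a phenyl ring. What moves when the rings turn about N7-C4?

The motion is a turn about the bond that joins two aromatic rings, through the plane.

Where do the figures in this account come from?

Both geometries and energies were computed with the neural network potential OrbMol v2.

Now read the neighbours off the drawing. Of the four atoms beside the axis, C3 bears a fluorine, C6 bears a hydrogen, C1 bears a methyl group and N8 is bare. Going through the plane brings C1 past C6 and N8 past C3.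

A forecaster saw only the drawing and the motion. It took the methyl on C1 pressing against H6 as a real but moderate clash, eased by the wide exterior angles of the pyrazole ring. It read F9 beside the lone pair of N8 as mainly electrostatic repulsion between two electron-rich sites, a smaller charge on the bill. It granted that the passage regained some conjugation, weak across a bond from a pyrazole nitrogen, and that in-plane bending, tilting of the methyl and rotation of the methyl to straddle H6 relieved part of the strain. It summed these contacts, took off the relief and committed to a single figure for the barrier. For the start, it pictured the rings as strongly twisted yet short of perpendicular, since some conjugation survived while the methyl and the fluorine both favoured turning. It left the remote amide and its phenyl ring as spectators.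

What did the model learn from?

The potential approximates ωB97M-V with def2-TZVPD.

Now follow the turn through its geometry. The angle between the two ring planes moves from about 50° through 3° in the transition structure to about 70°. The dihedral angle C1-N7-C4-C3 measures -176° at the saddle point. Where C1 passes C6, H5···H6 closes to 2.00 Å in the transition structure. Where N8 passes C3, N8···F9 closes to 2.56 Å in the transition state. N7-C4 moves from 1.41 Å through 1.42 Å at the saddle point to 1.42 Å. Before the turn the angle C1-N7-C4 is 129°, at the transition state 131°, after the turn 127°.

Then come the energies.

Gas-phase electronic energy is meant, measured from the starting form.

The turn meets a 10.6 kcal/mol barrier.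

A single initial conformer stands behind the barrier.

The second minimum sits 2.2 kcal/mol above the first, and the return crosses a barrier of 8.4 kcal/mol for the way back.

How did the forecast fare on energy? The guess of 6.0 kcal/mol for the barrier turned out 4.6 kcal/mol too low. And on geometry? On the twist at the start the forecaster gave 60°, which is about 10° too wide. What of the other route through the plane?

The passage with C1 facing C3 was not computed.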